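What could the forecaster see, and what not? It saw the structures and the bonds that change. What it could not see was any number of the calculation: no energy, no length, no bond order. The step as drawn runs `[N-:5]=[N+:7]=[O:9].C[C:2]#[C:8]c1cccc(Cl)c1>>C[c:2]1[n:5][n:7][o:9][c:8]1-c1cccc(Cl)c1`. As drawn, from left to right, this step is a 1,3-dipolar cycloaddition of nitrous oxide to an alkyne. Partner A is `[N-:5]=[N+:7]=[O:9]`, which bears N5, N7 and O9, and partner B is `C[C:2]#[C:8]c1cccc(Cl)c1`, which bears C2 and C8. Partner A is a chain of three atoms, with N5 joined to N7 and N7 joined to O9. Partner B has a triple bond between C2 and C8, a methyl group on C2 and a chlorophenyl group on C8. In the product, C2, N5, N7, O9 and C8 stand in a ring of five atoms, so O9-C8 and N5-C2 are the two new bonds.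

What would somebody make of this from the drawing alone? The forecaster reasoned that partner A would be a very poor dipole, with low-lying and contracted orbitals. It reasoned that the chain would have to bend appreciably to reach the ring, and it expected a large distortion cost at the saddle point. The forecaster argued that the alkyne would offer little help from either of its two groups. The forecaster reasoned from these costs toward a figure for the barrier.

The two forming bonds called for a second line of thought. The forecaster reasoned that N5 would be the more nucleophilic end (probably a mistake, since in nitrous oxide that end is the oxygen) and the more willing to bond. It expected O9 to bond late, with the aryl group on C8 stabilising whatever charge built up at that carbon. N5-C2 should therefore be clearly shorter than O9-C8 at the transition state, and the forecaster assigned each bond a length on that footing.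

The look of the transition state remained. The forecaster reasoned that both partners would have to bend far, yet it expected the ring bonds to remain long. It also expected the product to be only moderately stabilised. The forecaster concluded that the transition state would be central, neither reactant-like nor product-like.

What has to be known first is whether a single barrier stands between the two sides. The calculation locates a saddle point with a single imaginary frequency of 467i cm-1. The path runs in one stage.

Any talk of energy needs a convention: here the level is ωB97X-D/def2-TZVP//B3LYP-D3(BJ)/def2-SVP in the gas phase, energies are told in electronic energy and a barrier is measured from the separated molecules, save where something else is named. What do the frontier orbitals of the separate partners look like? Partner A has the HOMO of partner A at -9.4 eV at B3LYP-D3(BJ)/def2-SVP and the LUMO of partner A at -0.5 eV at B3LYP-D3(BJ)/def2-SVP. Partner B has the HOMO of partner B at -6.4 eV at B3LYP-D3(BJ)/def2-SVP and the LUMO of partner B at -1.1 eV at B3LYP-D3(BJ)/def2-SVP. The gap from the HOMO of partner A to the LUMO of partner B at B3LYP-D3(BJ)/def2-SVP, 8.2 eV, is larger than the gap from the HOMO of partner B to the LUMO of partner A at B3LYP-D3(BJ)/def2-SVP, 5.9 eV.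

What does it cost to bring the partners into their shapes at the saddle point, and what comes back? The 29.8 kcal/mol of electronic energy to distort partner A, the 11.9 kcal/mol of electronic energy to distort partner B and the electronic interaction energy of -16.9 kcal/mol between them add up to the barrier of 24.8 kcal/mol in electronic energy above the separated molecules at B3LYP-D3(BJ)/def2-SVP in the gas phase. How far do the surroundings move that figure? Going from the gas phase to a conductor-like polarizable continuum model of acetonitrile at B3LYP-D3(BJ)/def2-SVP, in electronic energy, raises the barrier, counted from the separated molecules, by 1.8 kcal/mol. Going from the gas phase to the SMD (solvation model based on density) continuum model of acetonitrile at B3LYP-D3(BJ)/def2-SVP, in electronic energy, raises the barrier, counted from the separated molecules, by 1.1 kcal/mol. Going from the gas phase to the SMD (solvation model based on density) continuum model of toluene at B3LYP-D3(BJ)/def2-SVP, in electronic energy, moves the barrier, counted from the separated molecules, by 0.7 kcal/mol: the two values count as about the same.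

How much hangs on the method used for the energy? One set of structures, the saddle point and the minima on both sides as optimised at B3LYP-D3(BJ)/def2-SVP, gives a barrier in electronic energy above the separated molecules in the gas phase of 24.8 kcal/mol at B3LYP-D3(BJ)/def2-SVP, 33.6 kcal/mol at M06-2X/def2-TZVP, 30.2 kcal/mol at ωB97M-V/def2-TZVP, 29.7 kcal/mol at ωB97X-D/def2-SVP and 33.2 kcal/mol at ωB97X-D/def2-TZVP. The blind forecast of 28.0 kcal/mol for the barrier in electronic energy above the separated molecules at ωB97X-D/def2-TZVP//B3LYP-D3(BJ)/def2-SVP in the gas phase turned out 5.2 kcal/mol too low. Between the two ends of the path stands a -41.3 kcal/mol reaction energy in electronic energy between the separate, relaxed molecules of the two sides at ωB97X-D/def2-TZVP//B3LYP-D3(BJ)/def2-SVP in the gas phase.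

Now the geometry of the saddle point. The optimised structure has N5-C2 at 2.02 Å at the transition state. The forecast of 2.05 Å for N5-C2 turned out 0.03 Å too long, which counts as a hit. The other forming bond comes out with O9-C8 at 2.20 Å. The forecast of 2.35 Å for O9-C8 turned out 0.15 Å too long, which counts as a hit. The path ends with O9-C8 at 1.34 Å at the product end of the path and N5-C2 at 1.38 Å.

Lengths alone leave the electrons unaccounted for, and a scale is needed: by bond order is meant the Wiberg bond order in the IAO basis, at B3LYP-D3(BJ)/def2-SVP. The saddle point has a bond order of 0.25 for O9-C8 at the transition state and a bond order of 0.38 for N5-C2. Within the partners the same structure has a bond order of 1.43 for O9-N7, a bond order of 2.11 for N7-N5 and a bond order of 2.36 for C8-C2. Which motion carries the crossing of the saddle? N5-C2 makes up 66% of the stretching of the two forming bonds in the imaginary mode, and O9-C8 makes up 34% of the stretching of the two forming bonds in the imaginary mode. How far have the forming bonds come? O9-C8 stands at 22% of its change in bond order at the transition state, and N5-C2 stands at 30% of its change in bond order. On average the two forming bonds stand at 26% of their change in bond order. The blind forecast that the transition state would be central does not hold: the saddle point is early.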